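Two paths, one pair of starting structures. I begin with the same two molecules on each: the diene `C=C1CCC1=C` and the aldehyde `O=CCc1ncco1`. What differs between the paths is a name, endo on one and exo on the other.

I write out the reaction as drawn for the endo path: `C1C[C:9](=[CH2:6])[C:3]1=[CH2:7].c1coc(C[CH:4]=[O:1])n1>>c1coc(C[C@H:4]2[CH2:7][C:3]3=[C:9](CC3)[CH2:6][O:1]2)n1`. I need the atoms, so I read the labels. In `C1C[C:9](=[CH2:6])[C:3]1=[CH2:7]` the methylene ends are C6 and C7. C6 sits on C9, and C7 sits on C3. C3 and C9 are neighbours in a four-membered ring. In `c1coc(C[CH:4]=[O:1])n1` the carbonyl carbon is C4 and its oxygen is O1. C4 also carries a methylene link to a five-membered ring with oxygen and nitrogen in it.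

Now the bonds. C7-C4 forms. C6-O1 forms. C4-O1 drops to a single bond. C7-C3 drops to a single bond, and so does C9-C6. C3-C9 rises to a double bond. I walk round the new ring: O1, C4, C7, C3, C9, C6. That makes six atoms, and the four-membered ring stays in place beside it.

The bond changes are the same on the two paths. So I look at where they end. The endo path ends at `c1coc(C[C@H:4]2[CH2:7][C:3]3=[C:9](CC3)[CH2:6][O:1]2)n1`, and the exo path ends at `c1coc(C[C@@H:4]2[CH2:7][C:3]3=[C:9](CC3)[CH2:6][O:1]2)n1`. The two drawings differ in the handedness at C4 and nowhere else. They are mirror images, and the hand drawn is arbitrary: each path gives both enantiomers.

That leaves my questions. How long are the two new bonds at each transition state? How high is each barrier? What separates the two transition states? I also need one definition for the talk of bonds: by bond order is meant the Wiberg bond order in the IAO basis, by charge the IAO charge, at B3LYP-D3(BJ)/def2-SVP.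

I follow the endo path to its saddle point. The optimised structure has 1.97 Å for C7-C4 and 2.08 Å for C6-O1 at the endo transition state. I turn to the exo path and do the same. Its saddle point has 2.04 Å for C7-C4 and 2.00 Å for C6-O1 at the exo transition state.

Now I need heights. The setting, unless another is named: electronic energy, ωB97M-V/def2-TZVP//B3LYP-D3(BJ)/def2-SVP, the gas phase, with a barrier measured from the separated molecules. I set the two transition states against each other, and from the exo path to the endo path the barrier in electronic energy above the separated molecules at ωB97M-V/def2-TZVP//B3LYP-D3(BJ)/def2-SVP in the gas phase goes down by 2.5 kcal/mol, from 24.4 kcal/mol to 21.9 kcal/mol. That gives me the verdict on the computed paths: the endo path is favoured over the exo path, of the paths computed.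

Next I ask what separates the two saddle points, one bond at a time. I start with the new carbon-carbon bond. C7-C4 at the endo transition state, 1.97 Å, is shorter than that bond at the exo transition state, 2.04 Å. I go on to the new carbon-oxygen bond. C6-O1 at the exo transition state, 2.00 Å, is shorter than that bond at the endo transition state, 2.08 Å.

Which new bond has come further on the endo path? C7-C4 is further along than C6-O1 at the endo transition state. Where does each transition state stand along its path? In the calculation, the transition state is central in both paths.

I check the reacting atoms for a difference in charge. The two paths are about the same in the charge on C7, the charge on C6, the charge on C4 and the charge on O1, all at the transition state. I move on to the two products, taking each against the separated starting molecules. The reaction energy in electronic energy between the separate, relaxed molecules of the two sides at ωB97M-V/def2-TZVP//B3LYP-D3(BJ)/def2-SVP in the gas phase on the exo path, -25.2 kcal/mol, and that on the endo path, -25.2 kcal/mol, are about the same.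

I look at the two barriers once more, now with the method that produced the geometries. The barrier in electronic energy above the separated molecules at B3LYP-D3(BJ)/def2-SVP in the gas phase on the exo path, 19.1 kcal/mol, is higher than that on the endo path, 15.8 kcal/mol.

One question is left for this pair. How does the barrier go with the C6-O1 distance at the transition state?

In this pair the lower barrier in electronic energy above the separated molecules at ωB97M-V/def2-TZVP//B3LYP-D3(BJ)/def2-SVP in the gas phase goes with the longer C6-O1 distance at the transition state.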